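Three bonds change in this step, `Cl[Si:9]Cl.C[SiH:5](C)c1ccccc1F>>C[Si:5](C)(c1ccccc1F)[SiH:9](Cl)Cl`: Si9-Si5 forms, Si9-H5 forms, and Si5-H5 breaks. The step drawn here, read from left to right, is an insertion of a silylene into the Si-H bond of a hydrosilane. Now count what each silicon carries in the drawing. On the left, Si9 holds two chlorines and nothing else, while Si5 holds two methyl groups, H5 and a six-membered carbon ring with a fluorine on the ring carbon next to the point of attachment. On the right, Si5 keeps its methyl groups and its ring, and Si9 holds four partners: two chlorines, the former H5 and Si5. Two molecules go in and one comes out.

What do you want to know about this step? How high is the saddle point between the two sides? How much energy lies between those sides? And how far do these numbers differ from level to level? The saddle point and the minima on both sides were optimised at B3LYP-D3(BJ)/def2-SVP, and every other level you meet here is a single point on those structures. The level is B3LYP-D3(BJ)/def2-SVP in the gas phase, the energies are given in electronic energy and a barrier is counted from the separated molecules, unless something else is named.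

So how high is the saddle point? The calculation gives a barrier that comes to 13.2 kcal/mol above the separated molecules, in electronic energy at B3LYP-D3(BJ)/def2-SVP in the gas phase. And the two sides of the step? For them you have a reaction energy that comes to -37.3 kcal/mol between the separate, relaxed molecules of the two sides, in electronic energy at B3LYP-D3(BJ)/def2-SVP in the gas phase.

What part does the dispersion term play in that barrier? At B3LYP-D3(BJ)/def2-SVP, in electronic energy, the D3(BJ) dispersion term lowers the barrier, counted from the separated molecules, by 8.0 kcal/mol. What do you get with that term left out, on the same basis set? This single point yields a barrier that comes to 21.2 kcal/mol above the separated molecules, in electronic energy at B3LYP/def2-SVP//B3LYP-D3(BJ)/def2-SVP in the gas phase. For the step as a whole, it yields a reaction energy that comes to -28.9 kcal/mol between the separate, relaxed molecules of the two sides, in electronic energy at B3LYP/def2-SVP//B3LYP-D3(BJ)/def2-SVP in the gas phase.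

Now change the method and the basis set. What does this single point say? You read off a barrier that comes to 7.4 kcal/mol above the separated molecules, in electronic energy at PBE0-D3(BJ)/def2-TZVP//B3LYP-D3(BJ)/def2-SVP in the gas phase. For the two sides, it returns a reaction energy that comes to -40.0 kcal/mol between the separate, relaxed molecules of the two sides, in electronic energy at PBE0-D3(BJ)/def2-TZVP//B3LYP-D3(BJ)/def2-SVP in the gas phase. How large is the shift? Set against B3LYP-D3(BJ)/def2-SVP, PBE0-D3(BJ)/def2-TZVP//B3LYP-D3(BJ)/def2-SVP lowers the barrier, counted from the separated molecules, by 5.8 kcal/mol; both barriers are in electronic energy in the gas phase.

One more level remains. On the same structures, you get a barrier that comes to 13.4 kcal/mol above the separated molecules, in electronic energy at ωB97X-D/def2-TZVP//B3LYP-D3(BJ)/def2-SVP in the gas phase. For the two sides, you get a reaction energy that comes to -36.6 kcal/mol between the separate, relaxed molecules of the two sides, in electronic energy at ωB97X-D/def2-TZVP//B3LYP-D3(BJ)/def2-SVP in the gas phase. And the shift here? Set against B3LYP-D3(BJ)/def2-SVP, ωB97X-D/def2-TZVP//B3LYP-D3(BJ)/def2-SVP moves the barrier, counted from the separated molecules, by 0.2 kcal/mol: the two values count as about the same; both barriers are in electronic energy in the gas phase.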